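`C#[C:7]/[C:8](N)=[C:3](/C)[C:5](C)=O`

The bonds that change join four carbon atoms, C7, C8, C3 and C5, and at the saddle point these reacting atoms form a ring of four. In the reactant `C#[C:7]/[C:8](N)=[C:3](/C)[C:5](C)=O` three of the four links are already there: C7 is bonded to C8, C8 is double-bonded to C3, and C3 is bonded to C5. C8 bears the amino group, C3 a methyl group, C5 is the carbonyl carbon of the acetyl group, and C7 is the inner carbon of the ethynyl group.

What has to happen to reach the products? The bond C5-C7 forms, so that the ethynyl group ends up on the carbonyl carbon in `C#[C:7][C:5](C)=O`. The bonds C5-C3 and C8-C7 break. What remains of the alkene is `C[C:3]#[C:8]N`, in which C8 and C3 are drawn with a triple bond. One molecule is thus split into two, and the two substituents of the former double bond leave joined to each other.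

How high is the saddle point of this exchange? A convention is needed for any such number: barriers are counted from the minimum at the reactant end of the path; unless something else is named they are given in electronic energy, in the gas phase, at B3LYP-D3(BJ)/def2-SVP. The saddle point and the minima on both sides of it were optimised at that level, and there the search ends with a 92.6 kcal/mol barrier in electronic energy above the minimum at the reactant end of the path at B3LYP-D3(BJ)/def2-SVP in the gas phase. Between the two ends it yields a 47.6 kcal/mol reaction energy in electronic energy between the minima at the two ends of the path at B3LYP-D3(BJ)/def2-SVP in the gas phase.

What does the same step give when the other levels are applied as single points on these geometries? Taking away only the dispersion term leaves a 92.3 kcal/mol barrier in electronic energy above the minimum at the reactant end of the path at B3LYP/def2-SVP//B3LYP-D3(BJ)/def2-SVP in the gas phase, and going from B3LYP-D3(BJ)/def2-SVP to B3LYP/def2-SVP//B3LYP-D3(BJ)/def2-SVP, in electronic energy in the gas phase, moves the barrier, counted from the minimum at the reactant end of the path, by 0.3 kcal/mol, which counts as about the same. The products then come with a 45.9 kcal/mol reaction energy in electronic energy between the minima at the two ends of the path at B3LYP/def2-SVP//B3LYP-D3(BJ)/def2-SVP in the gas phase.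

Next in line is a level with another name and another basis set. Its result for the climb is a 93.5 kcal/mol barrier in electronic energy above the minimum at the reactant end of the path at M06-2X/def2-TZVP//B3LYP-D3(BJ)/def2-SVP in the gas phase. As for the difference, going from B3LYP-D3(BJ)/def2-SVP to M06-2X/def2-TZVP//B3LYP-D3(BJ)/def2-SVP, in electronic energy in the gas phase, moves the barrier, counted from the minimum at the reactant end of the path, by 0.9 kcal/mol, which counts as about the same. For the whole step it gives a 43.2 kcal/mol reaction energy in electronic energy between the minima at the two ends of the path at M06-2X/def2-TZVP//B3LYP-D3(BJ)/def2-SVP in the gas phase.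

What does the remaining level say? The single points there yield a 91.9 kcal/mol barrier in electronic energy above the minimum at the reactant end of the path at ωB97M-V/def2-TZVP//B3LYP-D3(BJ)/def2-SVP in the gas phase, alongside a 44.6 kcal/mol reaction energy in electronic energy between the minima at the two ends of the path at ωB97M-V/def2-TZVP//B3LYP-D3(BJ)/def2-SVP in the gas phase. Against the geometry's own level, going from B3LYP-D3(BJ)/def2-SVP to ωB97M-V/def2-TZVP//B3LYP-D3(BJ)/def2-SVP, in electronic energy in the gas phase, moves the barrier, counted from the minimum at the reactant end of the path, by 0.7 kcal/mol, which counts as about the same.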